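The forecaster could see the structures of this step and the bonds marked as changing. It could see no number from the calculation, neither an energy nor a distance nor a bond order. The step as drawn is `CC(C)Oc1ccc(/[C:7](=[N:1]\C)[N:6]=[N+:3]=[N-:5])cc1>>CC(C)Oc1ccc(-[c:7]2[n:1](C)[n:5][n:3][n:6]2)cc1`.

The step drawn here, read from left to right, is an azide-tetrazole ring closure.

What do the two drawings show? On the left, C7 bears a benzene ring with an isopropoxy group in the para position. C7 also bears N1, which carries a methyl group, and the azide chain of N6, N3 and N5. On the right, N1 and N5 are joined. The product holds a five-membered ring. Its atoms, in order, are C7, N1, N5, N3 and N6.

What should happen on the way from one drawing to the other? The forecaster reasoned that the lone pair of N1 would attack N5. It thought that the end of the azide would accept that pair readily. The forecaster argued that one new bond would form while the pi electrons redistributed. It reasoned that no bond would have to break and that this would keep the barrier in check.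

What would help the closure, and what would hinder it? The forecaster pictured the lone pair of N1 as already aimed at N5. It assumed that a rotation about C7-N6 would be enough to bring the chain into a ring-like arrangement. The methyl group on N1 was thought to make that nitrogen slightly more eager to attack. The para alkoxy group should stabilise the open form and add a small amount to the barrier.

Where should the transition state lie? The forecaster expected the new ring to provide a strong driving force. It thought that these effects would fix a figure for the barrier in enthalpy and a figure for the N1-N5 distance at the transition state. The forecaster concluded that the transition state would sit midway along the path.

Now the calculation. The path runs in one stage. The saddle point between the open chain and the ring has a single imaginary frequency of 282i cm-1.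

How high is the climb to that saddle point? The level is ωB97M-V/def2-TZVP//B3LYP-D3(BJ)/def2-SVP in the gas phase and the energies are given in enthalpy, unless something else is named; a barrier is counted from the minimum at the reactant end of the path. In the calculation, the barrier in enthalpy above the minimum at the reactant end of the path in the gas phase, always with the saddle point and the minima on both sides as optimised at B3LYP-D3(BJ)/def2-SVP, comes to 11.9 kcal/mol at B3LYP-D3(BJ)/def2-SVP, 10.5 kcal/mol at B3LYP-D3(BJ)/6-31G(d), 15.6 kcal/mol at M06-2X/def2-TZVP, 12.7 kcal/mol at PBE0-D3(BJ)/def2-TZVP and 12.7 kcal/mol at ωB97M-V/def2-TZVP. The blind forecast of 18.0 kcal/mol for the barrier in enthalpy above the minimum at the reactant end of the path at ωB97M-V/def2-TZVP//B3LYP-D3(BJ)/def2-SVP in the gas phase was 5.3 kcal/mol too high.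

What separates the two ends of the path? The computed comparison of chain and ring is a reaction energy of -22.6 kcal/mol in enthalpy between the minima at the two ends of the path at ωB97M-V/def2-TZVP//B3LYP-D3(BJ)/def2-SVP in the gas phase.

How close are the two ring-closing atoms at the saddle point? The finished ring has N1-N5 measuring 1.35 Å at the product end of the path. The optimised saddle point has N1-N5 measuring 2.20 Å at the transition state. The forecast of 2.05 Å for N1-N5 was 0.15 Å too short, which counts as a hit.

What has happened to the electrons by then? By bond order is meant the Wiberg bond order in the IAO basis, by charge the IAO charge, at B3LYP-D3(BJ)/def2-SVP. The attacking nitrogen shows a charge of -0.33 e on N1 at the reactant end of the path and a charge of -0.26 e on N1 at the transition state. Its partner in the new bond shows a charge of -0.14 e on N5 at the reactant end of the path and a charge of -0.09 e on N5 at the transition state.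

How far have the bonds come? The new ring bond shows a bond order of 0.31 for N1-N5. Around the rest of the chain stand a bond order of 1.07 for C7-N6, a bond order of 1.73 for N1-C7 and a bond order of 2.20 for N3-N5. N1-N5 has covered 23% of the way to its product bond order. The blind forecast that the transition state would be central does not hold: this is an early transition state.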